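A: The bonds to be made and broken come from the labels in `Cl[C:1]([CH2:4][CH2:8][CH:2]=[CH2:6])=[CH2:3]>>Cl[C:1](=[CH2:4])[CH2:3][CH2:6][CH:2]=[CH2:8]`. C6-C3 forms between the two methylene ends, and C8-C4 breaks in the middle of the chain.

B: And the double bonds?

A: C6-C2 drops to a single bond and C1-C3 drops to a single bond. C2-C8 rises to a double bond, and C4-C1 rises to a double bond. The chlorine stays on C1 throughout.

B: Count the reacting atoms for me.

A: C1, C3, C6, C2, C8 and C4. At the saddle point these six form a ring, and the calculation finds it in the boat shape.

B: Reactant `C=CCCC(=C)Cl`, product `C=CCCC(=C)Cl`. The same molecule written again, with the carbons exchanged. How high is the climb, then, and how much does that number move when the level changes?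

A: The convention has to come in here: the level is B3LYP-D3(BJ)/def2-SVP in the gas phase and the energies are given in electronic energy, unless something else is named; a barrier is counted from the reactant at its lowest located minimum. The saddle point and the minima on both sides were optimised there, and every other level is a single point on those geometries. For this step the calculation gives a barrier of 38.2 kcal/mol in electronic energy above the reactant at its lowest located minimum at B3LYP-D3(BJ)/def2-SVP in the gas phase.

B: Keep the name and change the basis set. What comes out?

A: There the calculation gives a barrier of 37.5 kcal/mol in electronic energy above the reactant at its lowest located minimum at B3LYP-D3(BJ)/def2-TZVP//B3LYP-D3(BJ)/def2-SVP in the gas phase.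

B: Now the other names, one after another.

A: Next the calculation gives a barrier of 40.4 kcal/mol in electronic energy above the reactant at its lowest located minimum at PBE0-D3(BJ)/def2-SVP//B3LYP-D3(BJ)/def2-SVP in the gas phase. After that it gives a barrier of 42.0 kcal/mol in electronic energy above the reactant at its lowest located minimum at M06-2X/6-31G(d)//B3LYP-D3(BJ)/def2-SVP in the gas phase. The remaining one yields a barrier of 44.2 kcal/mol in electronic energy above the reactant at its lowest located minimum at ωB97X-D/6-311+G(d,p)//B3LYP-D3(BJ)/def2-SVP in the gas phase.

B: What about the reaction energy of a step that returns its own reactant?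

A: The calculation gives a 0.0 kcal/mol reaction energy in electronic energy between the separate, relaxed molecules of the two sides at B3LYP-D3(BJ)/def2-SVP in the gas phase.

B: Then the shifts against the level of the geometry, in the same order.

A: By the calculation, going from B3LYP-D3(BJ)/def2-SVP to B3LYP-D3(BJ)/def2-TZVP//B3LYP-D3(BJ)/def2-SVP, in electronic energy in the gas phase, moves the barrier, counted from the reactant at its lowest located minimum, by 0.7 kcal/mol, which counts as about the same.

B: And the second?

A: In the calculation, going from B3LYP-D3(BJ)/def2-SVP to PBE0-D3(BJ)/def2-SVP//B3LYP-D3(BJ)/def2-SVP, in electronic energy in the gas phase, raises the barrier, counted from the reactant at its lowest located minimum, by 2.2 kcal/mol.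

B: The third?

A: As the calculation has it, going from B3LYP-D3(BJ)/def2-SVP to M06-2X/6-31G(d)//B3LYP-D3(BJ)/def2-SVP, in electronic energy in the gas phase, raises the barrier, counted from the reactant at its lowest located minimum, by 3.7 kcal/mol.

B: One is left.

A: According to the calculation, going from B3LYP-D3(BJ)/def2-SVP to ωB97X-D/6-311+G(d,p)//B3LYP-D3(BJ)/def2-SVP, in electronic energy in the gas phase, raises the barrier, counted from the reactant at its lowest located minimum, by 6.0 kcal/mol.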